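The ring in which the bonds change is a ring of six reacting atoms at the saddle point, and the reaction as drawn names them: `C1[CH:1]=[CH:8][CH:4]=[CH:5]1.COC(=O)[C:2](OC(C)=O)=[CH2:7]>>COC(=O)[C@:2]1(OC(C)=O)[C@@H:5]2C[C@@H:1]([CH:8]=[CH:4]2)[CH2:7]1`. Take the labels in turn. C1, C8, C4 and C5 belong to the five-membered ring of `[CH:8]1=[CH:1]C[CH:5]=[CH:4]1`, while C7 and C2 are the two carbons of the double bond in `[CH2:7]=[C:2](OC(C)=O)C(=O)OC`. C2 carries the methoxycarbonyl group and an acetoxy group. What must happen can be read off the drawing. Two bonds form, C1-C7 and C5-C2. C1-C8, C4-C5 and C7-C2 each drop to a single bond, and C8-C4 rises to a double bond. As drawn, from left to right, this step is a Diels-Alder reaction.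

A sceptic asks next where the structures behind any number come from. The saddle point and the minima on both sides were optimised at B3LYP-D3(BJ)/def2-SVP, and the saddle point found there is exo, with the C=O of the methoxycarbonyl group s-cis to the reacting C7-C2 double bond. Every other level in this account is a single point on those geometries. Any barrier quoted for this step therefore needs its level beside it. What has to be known, then? What does going to each other level do to the barrier? How high is the barrier at each level? And what is the reaction energy at each? One convention comes ahead of any number: energies are given in electronic energy at B3LYP-D3(BJ)/def2-SVP in the gas phase and a barrier is counted from the separated molecules, unless something else is named.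

Start with the shifts, one level at a time. In electronic energy in the gas phase, the change from B3LYP-D3(BJ)/def2-SVP to M06-2X/6-31G(d)//B3LYP-D3(BJ)/def2-SVP raises the barrier, counted from the separated molecules, by 2.9 kcal/mol. What does the next level do? In electronic energy in the gas phase, the change from B3LYP-D3(BJ)/def2-SVP to PBE0-D3(BJ)/def2-SVP//B3LYP-D3(BJ)/def2-SVP lowers the barrier, counted from the separated molecules, by 2.7 kcal/mol. Two levels remain to be asked the same question. In electronic energy in the gas phase, the change from B3LYP-D3(BJ)/def2-SVP to ωB97M-V/def2-TZVP//B3LYP-D3(BJ)/def2-SVP raises the barrier, counted from the separated molecules, by 8.1 kcal/mol. The last one has its own answer. In electronic energy in the gas phase, the change from B3LYP-D3(BJ)/def2-SVP to ωB97X-D/def2-TZVP//B3LYP-D3(BJ)/def2-SVP raises the barrier, counted from the separated molecules, by 8.8 kcal/mol.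

Shifts alone leave the barriers themselves unstated, and a careful reader wants each one in plain figures. At the geometry's own level, the calculation finds a barrier of 9.0 kcal/mol at B3LYP-D3(BJ)/def2-SVP in the gas phase, in electronic energy, above the separated molecules. Taking the levels in the same order, the next entry is a barrier of 11.9 kcal/mol at M06-2X/6-31G(d)//B3LYP-D3(BJ)/def2-SVP in the gas phase, in electronic energy, above the separated molecules. After it comes a barrier of 6.3 kcal/mol at PBE0-D3(BJ)/def2-SVP//B3LYP-D3(BJ)/def2-SVP in the gas phase, in electronic energy, above the separated molecules. The third of the other levels brings a barrier of 17.1 kcal/mol at ωB97M-V/def2-TZVP//B3LYP-D3(BJ)/def2-SVP in the gas phase, in electronic energy, above the separated molecules. The series closes with a barrier of 17.8 kcal/mol at ωB97X-D/def2-TZVP//B3LYP-D3(BJ)/def2-SVP in the gas phase, in electronic energy, above the separated molecules.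

One question remains: what separates the two sides of the drawn reaction at these same levels? The geometry's own level has a reaction energy of -30.5 kcal/mol at B3LYP-D3(BJ)/def2-SVP in the gas phase, in electronic energy, between the separate, relaxed molecules of the two sides. Next stands a reaction energy of -37.0 kcal/mol at M06-2X/6-31G(d)//B3LYP-D3(BJ)/def2-SVP in the gas phase, in electronic energy, between the separate, relaxed molecules of the two sides. Then comes a reaction energy of -40.3 kcal/mol at PBE0-D3(BJ)/def2-SVP//B3LYP-D3(BJ)/def2-SVP in the gas phase, in electronic energy, between the separate, relaxed molecules of the two sides. The third of the other levels brings a reaction energy of -33.3 kcal/mol at ωB97M-V/def2-TZVP//B3LYP-D3(BJ)/def2-SVP in the gas phase, in electronic energy, between the separate, relaxed molecules of the two sides. The series closes with a reaction energy of -30.2 kcal/mol at ωB97X-D/def2-TZVP//B3LYP-D3(BJ)/def2-SVP in the gas phase, in electronic energy, between the separate, relaxed molecules of the two sides.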